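The question: in the reaction `COc1cccc[n:4]1.CC(C)[C:8](=[O:3])[O:7][OH:6]>>COc1cccc[n+:4]1[O-:6].CC(C)[C:8]([OH:3])=[O:7]`, how high is the barrier, how long are the changing bonds at the transition state, and where on the path does that transition state lie?

The forecaster saw the structures, the bonds that change, the level, the medium and what was asked; it saw no energy, no length, no charge and no other number of the calculation. As drawn, from left to right, this step is an oxidation of a pyridine at nitrogen to its N-oxide by a peracid. Partner A is `COc1cccc[n:4]1`, which bears N4, and partner B is `CC(C)[C:8](=[O:3])[O:7][OH:6]`, which bears O3, H6, O6, O7 and C8. The ring of partner A has six atoms. N4 is bonded to the ring carbon that bears the methoxy group. In partner B, C8 carries the isopropyl group and bears the carbonyl oxygen O3 and the oxygen O7. O7 is bonded to O6, and O6 carries H6. As drawn, N4-O6 forms and O6-O7 breaks. H6 moves across the acid end: O6-H6 breaks and H6-O3 forms. On the drawn structures, C8-O3 drops to a single bond and O7-C8 rises to a double bond.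

The forecaster pictured the lone pair of N4 attacking O6 along the axis of O6-O7. It reasoned that the methoxy group would pull electron density away from N4 and make it a weaker nucleophile. It argued that the isopropyl group would make the peracid a little less reactive. Both effects should push the barrier up and the transition state toward the product side. The forecaster reasoned that the step would pay an entropy penalty in the free energy on top of the electronic barrier. A weaker nucleophile should demand more progress in bond formation before the peroxide bond yields. The forecaster expected N4-O6 to be fairly short already and O6-O7 to be stretched well past its normal length. The forecaster concluded that these lengths would make the transition state central.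

Now the calculation. The path runs in one stage. The level is ωB97M-V/def2-TZVP//B3LYP-D3(BJ)/def2-SVP in the gas phase, the energies are given in free energy (harmonic, 1 atm) and a barrier is counted from the separated molecules, unless something else is named. Between the two sides of the reaction stands a reaction energy that comes to -11.2 kcal/mol in free energy (harmonic, 1 atm) between the separate, relaxed molecules of the two sides at ωB97M-V/def2-TZVP//B3LYP-D3(BJ)/def2-SVP in the gas phase. For the climb, the electronic picture offers a barrier that comes to 13.2 kcal/mol in electronic energy above the separated molecules at B3LYP-D3(BJ)/def2-SVP in the gas phase. Where does the distortion sit? The electronic distortion energy of partner A at B3LYP-D3(BJ)/def2-SVP in the gas phase, 3.3 kcal/mol, is smaller than that of partner B, 34.3 kcal/mol. Between the distorted pair the calculation has an electronic interaction energy of -24.5 kcal/mol between the two distorted partners at the transition state at B3LYP-D3(BJ)/def2-SVP in the gas phase. Next comes a barrier that comes to 37.5 kcal/mol in free energy (harmonic, 1 atm) above the separated molecules at ωB97M-V/def2-TZVP//B3LYP-D3(BJ)/def2-SVP in the gas phase. The blind forecast of 25.0 kcal/mol for the barrier in free energy (harmonic, 1 atm) above the separated molecules at ωB97M-V/def2-TZVP//B3LYP-D3(BJ)/def2-SVP in the gas phase came out 12.5 kcal/mol too low.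

The geometry is the next question. The product side has N4-O6 measuring 1.30 Å at the product end of the path, and the optimised transition state has N4-O6 measuring 1.80 Å at the transition state. The forecast of 1.85 Å for N4-O6 came out 0.05 Å too long, which counts as a hit. The peroxide bond starts from O6-O7 measuring 1.43 Å at the reactant end of the path, and the transition state has O6-O7 measuring 1.93 Å at the transition state. The forecast of 1.95 Å for O6-O7 came out 0.02 Å too long, which counts as a hit. The hydrogen comes next. The transition state shows O6-H6 measuring 1.01 Å and H6-O3 measuring 1.59 Å.

What about the electrons? By bond order is meant the Wiberg bond order in the IAO basis, by charge the IAO charge, at B3LYP-D3(BJ)/def2-SVP. Of the two orbital pairs, the gap from the HOMO of partner A to the LUMO of partner B at B3LYP-D3(BJ)/def2-SVP, 6.1 eV, is smaller than the gap from the HOMO of partner B to the LUMO of partner A at B3LYP-D3(BJ)/def2-SVP, 7.0 eV. Partner A has given up 0.46 e of charge at the transition state, and partner B has taken up 0.46 e of charge at the transition state. On O7 the reactant end has a charge of -0.19 e on O7 at the reactant end of the path, and the transition state has a charge of -0.40 e on O7 at the transition state.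

How far have the bonds come? The transition state carries a bond order of 0.51 for N4-O6 and a bond order of 0.42 for O6-O7. N4-O6 has covered 41% of the way to its product bond order, and O6-O7 has covered 57% of the way to its product bond order. H6-O3 has covered 25% of the way to its product bond order, and O6-H6 has covered 5% of the way to its product bond order. The four forming and breaking bonds have made 32% of their change in bond order on average. The blind forecast that the transition state would be central does not hold: the saddle point is early.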